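What does a reader have at the start? Only this: `C[C:1]1(C)[S:7][CH:5]=[CH:9][CH:3]=[C:8]1c1ccccn1>>C[C:1](C)=[C:8](c1ccccn1)/[CH:3]=[CH:9]\[CH:5]=[S:7]`. The forecaster pictured a six-membered sulfur ring in which C1 is the only saturated carbon. The step drawn here, read from left to right, is a six-electron ring opening of a 2H-thiopyran, in which the bond from sulfur to the saturated ring carbon breaks, to an open-chain thiocarbonyl compound with a cis middle double bond.

What can be read off the drawing before anything is computed? C1 carries two methyl groups and is bonded to S7 and to C8, and C8 bears the pyridyl group. S7-C1 breaks. C1-C8 rises to a double bond, S7-C5 rises to a double bond and C3-C9 rises to a double bond, while C8-C3 and C9-C5 each drop to a single bond.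

What has to be known next is what these groups might do to the climb. The forecaster reasoned that the two methyl groups would help the step by making C1 tertiary. It reasoned that the pyridyl group should extend the conjugation of the forming double bond. The forecaster expected a weak pi bond at the thiocarbonyl end, and it expected that weakness to push the barrier up. The forecaster weighed these influences to reach a figure for the barrier.

How long should the breaking bond be at the top of the path? The forecaster reasoned from the length of an ordinary sulfur-carbon single bond. It assumed a stretch of the size usual for a transition state of this sort. And where on the path should that transition state lie? The forecaster judged the breaking of the sulfur-carbon bond and the shift of the pi electrons to be synchronous. It reasoned that a step neither strongly exothermic nor strongly endothermic should have a central transition state.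

Now each of these needs testing against the calculation. Do the two structures connect through one saddle point, or through something with intermediates on the way? The path has a single stage, and the saddle point carries a single imaginary frequency of 181i cm-1.

Before any energy is weighed, its terms must be fixed: unless the sentence names something else, read every energy as electronic energy at ωB97M-V/def2-TZVP on geometries from B3LYP-D3(BJ)/def2-SVP in the gas phase and every barrier as measured from the minimum at the reactant end of the path.

What does the open chain cost? The two ends are separated by a reaction energy of 26.1 kcal/mol between the minima at the two ends of the path, in electronic energy at ωB97M-V/def2-TZVP//B3LYP-D3(BJ)/def2-SVP in the gas phase. At this level, the step to the open chain is more endothermic than the forecaster assumed. And how high is the climb on the way there? The calculation arrives at a barrier that comes to 31.4 kcal/mol above the minimum at the reactant end of the path, in electronic energy at ωB97M-V/def2-TZVP//B3LYP-D3(BJ)/def2-SVP in the gas phase. The blind forecast of 27.0 kcal/mol for the barrier in electronic energy above the minimum at the reactant end of the path at ωB97M-V/def2-TZVP//B3LYP-D3(BJ)/def2-SVP in the gas phase came out 4.4 kcal/mol too low.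

What happens to the breaking bond on that climb? The ring starts from S7-C1 at 1.87 Å at the reactant end of the path, and next stands S7-C1 at 2.71 Å at the transition state. The forecast of 2.35 Å for S7-C1 came out 0.36 Å too short.

A distance says nothing yet about where the electrons have gone, so two further quantities have to be defined. The charges are IAO charges and the bond orders are of Wiberg's kind, in the IAO basis, at B3LYP-D3(BJ)/def2-SVP.

Where does the charge sit at the two ends of the breaking bond? The sulfur end carries 0.17 e on S7 at the reactant end of the path beside -0.07 e on S7 at the transition state. The carbon end has 0.00 e on C1 at the reactant end of the path beside 0.15 e on C1 at the transition state.

How far has each bond come? The breaking bond stands at S7-C1 with a bond order of 0.24, and S7-C1 has covered 77% of the way to its product bond order. The bonds drawn double in the open chain show S7-C5 with a bond order of 1.59, C1-C8 with a bond order of 1.42 and C3-C9 with a bond order of 1.50. The bonds drawn single in the open chain show C8-C3 with a bond order of 1.28 and C9-C5 with a bond order of 1.33.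

One question remains: where on the path does the saddle point stand? The blind forecast that the transition state would be central does not hold: the saddle point is late.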